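Take the drawing and ask which groups sit on the reacting atoms: `[H]/N=[C:8](/C)[O:2][C:3](=O)[NH2:7]>>[H]/N=[C:8](/C)[NH2:7].O=[C:3]=[O:2]`. The class of this step gathers steps that start from one molecule, drawn from two public data sets and recomputed alike, in each of which, as here, a carbon-nitrogen bond forms, a carbon-nitrogen bond breaks, a carbon-oxygen bond breaks and a carbon-oxygen single bond becomes a double bond. Of a structure only the changing bonds, and which of them have an atom in common, decide on membership; 10 non-hydrogen atoms is the largest member's size. On the left you have one open-chain molecule. What sits on C8? A methyl group, a nitrogen joined by a double bond and carrying one hydrogen, and O2. What sits on C3? A carbonyl oxygen, O2 and an amino group, whose nitrogen is N7 with its two hydrogens. O2 bridges the two carbons, and N7 is bonded to C3 alone. Which bonds have to change? The amino group changes carbons: C3-N7 breaks and C8-N7 forms. The bridge opens as well: C8-O2 breaks, and C3-O2 rises to a double bond. Which atoms make up the saddle point's ring? C8, O2, C3 and N7 are the reacting atoms, and there they form a ring of four atoms. What stands on the right? Two molecules. C8 now bears the amino group in place of O2, which makes an amidine, and C3 now has two double bonds to oxygen, which makes carbon dioxide. Gas phase, electronic energies, barriers from the minimum at the reactant end of the path; the geometries come from B3LYP-D3(BJ)/def2-SVP. -2.2 kcal/mol: by so much this step's barrier moves from M06-2X/def2-TZVP, 47.4 kcal/mol, to ωB97M-V/def2-TZVP, 45.2 kcal/mol. Of its class 128 steps are computed alike: for them that move has a median of -2.5 kcal/mol, and eight of ten lie between -3.8 kcal/mol and -1.5 kcal/mol: this step lies inside that span. For a next step of this class computed alike, add the class's median to its barrier at M06-2X/def2-TZVP and allow 1.3 kcal/mol either way for the barrier at ωB97M-V/def2-TZVP: the sum lay that near in eight of ten or more of the steps counted. If nothing is added, this step's barrier at M06-2X/def2-TZVP is 2.2 kcal/mol off the one at ωB97M-V/def2-TZVP; the class's median added gives a sum of 44.9 kcal/mol, 0.3 kcal/mol away: within the allowance. This step belongs to the 128 steps counted.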